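Bonds to make, bonds to break: you find them, by their atom labels, in `C=CC[N+:9](=[CH2:8])[O-:4].CO[C:3]#[CH:6]>>C=CC[N:9]1[CH2:8][C:3](OC)=[CH:6][O:4]1`. The step drawn here, read from left to right, is a 1,3-dipolar cycloaddition of a nitrone to an alkyne.

What do you have on the left? The first molecule, `C=CC[N+:9](=[CH2:8])[O-:4]`, is the nitrone: N9 bears a formal plus charge, a double bond to the methylene carbon C8, an allyl group, and O4, which bears a formal minus charge. The second, `[CH:6]#[C:3]OC`, is the alkyne: its inner carbon C3 carries a methoxy group, and its terminal carbon C6 carries a hydrogen. And on the right? You have one neutral molecule, `C=CC[N:9]1[CH2:8][C:3](OC)=[CH:6][O:4]1`, with a ring of five atoms: N9, C8, C3, C6 and O4. Which bonds are new? C8-C3 forms between the methylene carbon and the carbon with the methoxy group, and O4-C6 forms between the oxygen and the terminal alkyne carbon. Which bonds are gone? The drawing has no bond that breaks. C8-N9 drops to a single bond, and C3-C6, a triple bond on the left, stands as a double bond in the ring. The formal charges on N9 and O4 are gone on the right. What sits on the new ring double bond? You find the methoxy group at C3 and the hydrogen at C6.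

Electronic energies in the gas phase are used throughout; reaction energies are differences between the separate, relaxed molecules of the two sides; one set of geometries, optimised at B3LYP-D3(BJ)/def2-SVP, serves both levels. At B3LYP/def2-SVP this step's reaction energy is -48.3 kcal/mol; at B3LYP-D3(BJ)/def2-SVP it is -54.6 kcal/mol: the reaction energy shifts by -6.3 kcal/mol. Over 416 counted steps of this class, shifts run from -8.7 kcal/mol to -5.4 kcal/mol in eight cases of ten, with a median of -6.9 kcal/mol; this step is among those counted and lies inside that span. As to a further step of the class, take 6.9 kcal/mol off the value at B3LYP/def2-SVP, and the result estimates its reaction energy at B3LYP-D3(BJ)/def2-SVP, allowing 1.8 kcal/mol, as far as that span reaches from the median; such a margin covers the move from one level to the other and says nothing of the error left at the second. Worked on this step, -48.3 kcal/mol less 6.9 kcal/mol makes -55.2 kcal/mol, against -54.6 kcal/mol at B3LYP-D3(BJ)/def2-SVP, 0.6 kcal/mol away, inside the margin.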